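`[Pd+:2]<-1<-2([c:3]3c4c(c(Cl)s3)N(CC)CNS4(=O)=O)(<-[CH2:4]=[CH2:5]1)<-[P:6](C)(c1c([P:1]2(C)C)cccc1)C>>[Pd+:2]<-1<-2<-3(<-[P:6](C)(c4ccccc4[P:1]3(C)C)C)[CH2:5][CH2:4][c:3]32[c]21c(c(s3)Cl)N(CNS2(=O)=O)CC`
As drawn, C3-C4 forms, Pd2-C4 breaks and Pd2-C3 loosens. The step is the shift of an aryl carbon from cationic palladium to a bound alkene. Pd2 holds C3 of a thiophene ring, the alkene C4-C5 and the phosphorus atoms P1 and P6. The thiophene ring is fused to a six-membered ring that carries a sulfonyl group and a nitrogen with an ethyl group, and a chlorine sits on the other carbon bonded to the ring sulfur. The ligands on Pd2 at the start include bis(dimethylphosphino)benzene. OrbMol v2 (a neural network potential) gave energies and structures. The whole is a singly charged cation, computed without a counterion. Just this one step of the cycle was calculated. On Pd2, C3 lies opposite P1 at the start and C5 opposite P6 at the end; forms with the ligands rearranged were left out. The alkene starts near the plane of the other ligands, so no turn from an upright form is in the barrier. At the end the ring that moved is held side-on by Pd2, through C3 and a neighbouring carbon, drawn as two arrows.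

The forecaster saw the drawing, the kind of step, the method and a note on the starting form, but no number. The forecaster took the metal for a cationic, square-planar palladium gripped by a rigid, electron-rich chelate, with the alkene already placed beside the aryl group and ready for a four-centred saddle point. It reasoned that aryl groups migrate fairly easily, their pi system leaning toward the alkene carbon, and that cationic palladium tends to keep such barriers modest. Against that it set the electron-poor thienyl carbon, which it thought would hold its bond to the metal tightly and migrate less willingly, along with some crowding between the sulfonyl-bearing ring and the phosphine methyl groups. The phosphorus across the metal from the aryl carbon seemed to offer some help by weakening that bond. It judged the step clearly downhill, with a pi bond and a palladium-aryl bond giving way to a carbon-carbon sigma bond and a palladium-alkyl bond, and with the ring's side-on contact adding further stabilisation. It placed the saddle point moderately early to central, with the aryl group keeping its contact with the metal as it moved.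

C3-C4 runs from 2.74 Å before the step to 2.00 Å at the saddle point and to 1.52 Å after the step. The forecast of 2.02 Å for C3-C4 at the saddle ended up 0.02 Å too long. Pd2-C3 passes from 2.05 Å before the step to 2.12 Å at the saddle. On Pd2-C3 at the saddle point the forecaster gave 2.13 Å, which is 0.01 Å too long. Pd2-C4 moves from 2.35 Å through 2.38 Å at the saddle point to 2.71 Å. Pd2-C5 is 2.12 Å at the transition state and 2.06 Å after the step. C5-C4 is 1.43 Å in the transition state, against 1.36 Å before the step and 1.53 Å after the step. The angle C3-Pd2-C5 runs from 109° before the step to 88° at the saddle point. Pd2-P1 measures 2.26 Å at the saddle point, against 2.32 Å before the step and 2.21 Å after the step. OrbMol v2 aims to copy ωB97M-V/def2-TZVPD; a small network trained at this level on like steps corrected its electronic energies. Pd2-P6 comes to 2.29 Å in the transition state, against 2.26 Å before the step and 2.35 Å after the step. Barriers count from the first minimum, as gas-phase electronic energy. The calculation gives a 13.8 kcal/mol barrier. A single initial conformer lies behind the barrier. For the barrier the guess was 17.0 kcal/mol, 3.2 kcal/mol too high. The calculation also gives a return barrier of 20.3 kcal/mol. Counted from the start, the final form is 6.5 kcal/mol lower. For the end minus the start the forecast was -15.0 kcal/mol, 8.5 kcal/mol too low.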